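`O=c1o[cH:2][c:4](C(F)(F)F)[cH:5][cH:6]1.c1coc([C:8]#[CH:9])n1>>O=C1O[C@H:2]2[C:4](C(F)(F)F)=[CH:5][C@@H:6]1[C:8](c1ncco1)=[CH:9]2`

`O=c1o[cH:2][c:4](C(F)(F)F)[cH:5][cH:6]1.[CH:8]#[CH:9]>>O=C1O[C@@H:2]2[C:4](C(F)(F)F)=[CH:5][C@H:6]1[CH:8]=[CH:9]2`

The pair shown is made of two reactions of a single class: from left to right as drawn, a Diels-Alder reaction of a 2-pyrone with an alkyne each time.

One group separates the two reactions: C8 carries an oxazol-2-yl group in the oxazol-2-yl member and a hydrogen atom in the hydrogen member. The left-hand side of each member holds two molecules. One is a pyrone ring made up of the ring oxygen, C2, C4, C5, C6 and the carbonyl carbon, with a trifluoromethyl group on C4. The other is an alkyne with its triple bond between C8 and C9. The right-hand side of each member is one bridged bicyclic lactone. C6-C8 forms and C2-C9 forms, each a new carbon-carbon single bond: C6, bonded to the carbonyl carbon, takes C8, and C2, bonded to the ring oxygen, takes C9. No pair of bonded atoms comes apart. What is gone is the double bond at C4-C2 and at C6-C5, each of which drops to a single bond, and the triple bond at C8-C9, which drops to a double bond. C5-C4 rises to a double bond. C2 and C6 become the bridgehead atoms, linked by three bridges of two atoms each: C4 and C5, C9 and C8, and the ring oxygen with the carbonyl carbon. The oxazol-2-yl group is bonded through the ring carbon between its oxygen and nitrogen. On the left-hand side it stands on the alkyne carbon C8; on the right-hand side it stands on C8 as an alkene carbon, next to the bridgehead C6. On each side, then, the changed group sits directly on an atom whose bonds change.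

At neither level is a structure relaxed again: reactants and products stand as optimised at B3LYP-D3(BJ)/def2-SVP; the four reaction energies are electronic energies, computed for the gas phase; reaction energies are ranked with their signs, the more negative being the lower, and not ranked at 1.0 kcal/mol or less apart; a reaction energy is, for both members, the difference between the separate, relaxed molecules of the two sides, left-hand side subtracted from right-hand side.

At B3LYP-D3(BJ)/def2-SVP, -44.4 kcal/mol is computed as the reaction energy of the oxazol-2-yl member, -39.7 kcal/mol as that of the hydrogen member; the two differ by 4.7 kcal/mol, with the oxazol-2-yl member the lower.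

For the reaction energy at B3LYP-D3(BJ)/def2-TZVP the calculation returns -37.4 kcal/mol for the oxazol-2-yl member and -33.3 kcal/mol for the hydrogen member; the oxazol-2-yl member's reaction energy is the lower of the two, by 4.1 kcal/mol.

The difference, the hydrogen member's reaction energy less the oxazol-2-yl member's, is itself a reaction energy: that of a formal exchange, the hydrogen member's reaction run forwards and the oxazol-2-yl member's run backwards.

On going from B3LYP-D3(BJ)/def2-SVP to B3LYP-D3(BJ)/def2-TZVP the reaction energy of the oxazol-2-yl member shifts by +7.0 kcal/mol, the one of the hydrogen member by +6.4 kcal/mol; with its sign, the difference is +4.7 kcal/mol before and +4.1 kcal/mol after the change, 0.6 kcal/mol apart.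

The count for this class covers 533 pairs built from 315 reactions: a reaction energy shifts by 7.0 kcal/mol in the median, a difference by 0.5 kcal/mol (sizes only); eight in ten differences change by 1.0 kcal/mol at most; for the 414 pairs that can be ranked at B3LYP-D3(BJ)/def2-SVP, the ranking at B3LYP-D3(BJ)/def2-TZVP is the same in 377, reversed in none and too close to call in 37; this pair was itself counted.

If the pair is a new one of this class, estimate the difference at B3LYP-D3(BJ)/def2-TZVP by the one at B3LYP-D3(BJ)/def2-SVP; eight times out of ten the two lie within 1.0 kcal/mol; of the 414 ranked pairs the ranking survives in 377; single reaction energies are shifted at least twice as much, 7.0 kcal/mol against 0.5 kcal/mol in the median; agreement between the two settings is counted; the accuracy of either level is a separate matter.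

The rule, applied to this pair, misses by 0.6 kcal/mol, within the 1.0 kcal/mol allowed; the oxazol-2-yl member stays the lower member, at B3LYP-D3(BJ)/def2-SVP and at B3LYP-D3(BJ)/def2-TZVP.

How often such an estimate holds was counted on some computed cases of the class; for further cases it may hold less often.

The reaction energies are better taken from ωB97M-V/def2-TZVP, which on the same geometries gives -46.0 kcal/mol for the oxazol-2-yl member and -41.0 kcal/mol for the hydrogen member.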